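`CS[C:5](=[S:9])[O:3][C:6]1(C(=O)C(F)(F)F)CC[CH2:4]1`

We begin at the whiteboard with a ring of six reacting atoms at the saddle point, S9, C5, O3, C6, C4 and H4, and here is the step that holds it: `CS[C:5](=[S:9])[O:3][C:6]1(C(=O)C(F)(F)F)CC[CH2:4]1>>CS[C:5]([SH:9])=[O:3].O=C(C(F)(F)F)[C:6]1=[CH:4]CC1`. The step drawn here, read from left to right, is a Chugaev elimination.

Let us read the drawing slowly. In the reactant, C6 carries O3 and a carbonyl group bearing a trifluoromethyl group. C6 and C4 are neighbours in a four-membered carbon ring, and H4 is bonded to C4. O3 leads on to C5, which has a double bond to S9 and a single bond to a sulfur with a methyl group. Two bonds break, H4-C4 and C6-O3, and one forms, H4-S9. C4-C6 rises to a double bond, O3-C5 rises to a double bond, and C5-S9 drops to a single bond. The saddle point is s-cis: the non-reacting carbonyl group on C6 has its oxygen on the same side of its bond to C6 as the forming double bond C4-C6.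

We have the saddle point and the minima on both sides from an optimisation at B3LYP-D3(BJ)/def2-SVP, and every other level is a single point on those geometries. How high does each level place this saddle point above the reactant? How far apart do the numbers lie? And where does each level place the two product molecules?

The level is B3LYP-D3(BJ)/def2-SVP in the gas phase, the energies are given in electronic energy and a barrier is counted from the reactant at its lowest located minimum, unless something else is named. Our reference on the board is a barrier that comes to 34.7 kcal/mol in electronic energy above the reactant at its lowest located minimum at B3LYP-D3(BJ)/def2-SVP in the gas phase. The six atoms of the ring stay where the optimisation left them for every line that comes. Beneath the reference we write a barrier that comes to 34.3 kcal/mol in electronic energy above the reactant at its lowest located minimum at B3LYP/6-31G(d)//B3LYP-D3(BJ)/def2-SVP in the gas phase. The next line holds a barrier that comes to 33.5 kcal/mol in electronic energy above the reactant at its lowest located minimum at B3LYP-D3(BJ)/def2-TZVP//B3LYP-D3(BJ)/def2-SVP in the gas phase. We now change the name of the method on the board, and the calculation brings a barrier that comes to 37.3 kcal/mol in electronic energy above the reactant at its lowest located minimum at PBE0-D3(BJ)/def2-TZVP//B3LYP-D3(BJ)/def2-SVP in the gas phase. Then comes a barrier that comes to 40.0 kcal/mol in electronic energy above the reactant at its lowest located minimum at ωB97X-D/def2-TZVP//B3LYP-D3(BJ)/def2-SVP in the gas phase. The last line of this column carries a barrier that comes to 45.0 kcal/mol in electronic energy above the reactant at its lowest located minimum at M06-2X/6-31G(d)//B3LYP-D3(BJ)/def2-SVP in the gas phase.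

Now we turn to the far side of the step, the separate molecules `CS[C:5](=[O:3])[SH:9]` and `O=C([C:6]1=[CH:4]CC1)C(F)(F)F`, set against `CS[C:5](=[S:9])[O:3][C:6]1(C(=O)C(F)(F)F)CC[CH2:4]1`. The former H4 is now bonded to S9, and the four-membered ring holds the double bond C4-C6. Our reference here is a reaction energy of 15.3 kcal/mol in electronic energy between the separate, relaxed molecules of the two sides at B3LYP-D3(BJ)/def2-SVP in the gas phase. Beneath it stands a reaction energy of 7.5 kcal/mol in electronic energy between the separate, relaxed molecules of the two sides at B3LYP/6-31G(d)//B3LYP-D3(BJ)/def2-SVP in the gas phase. The next line holds a reaction energy of 7.9 kcal/mol in electronic energy between the separate, relaxed molecules of the two sides at B3LYP-D3(BJ)/def2-TZVP//B3LYP-D3(BJ)/def2-SVP in the gas phase. The calculation then brings a reaction energy of 12.2 kcal/mol in electronic energy between the separate, relaxed molecules of the two sides at PBE0-D3(BJ)/def2-TZVP//B3LYP-D3(BJ)/def2-SVP in the gas phase. After that we write a reaction energy of 8.8 kcal/mol in electronic energy between the separate, relaxed molecules of the two sides at ωB97X-D/def2-TZVP//B3LYP-D3(BJ)/def2-SVP in the gas phase. The column closes with a reaction energy of 20.9 kcal/mol in electronic energy between the separate, relaxed molecules of the two sides at M06-2X/6-31G(d)//B3LYP-D3(BJ)/def2-SVP in the gas phase.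

Back to the barrier column, where we now take each line against the reference, in the same order. Going from B3LYP-D3(BJ)/def2-SVP to B3LYP/6-31G(d)//B3LYP-D3(BJ)/def2-SVP, in electronic energy in the gas phase, moves the barrier, counted from the reactant at its lowest located minimum, by 0.4 kcal/mol: the two values count as about the same. We move one line along. Going from B3LYP-D3(BJ)/def2-SVP to B3LYP-D3(BJ)/def2-TZVP//B3LYP-D3(BJ)/def2-SVP, in electronic energy in the gas phase, lowers the barrier, counted from the reactant at its lowest located minimum, by 1.2 kcal/mol. Now the third line of the comparison. Going from B3LYP-D3(BJ)/def2-SVP to PBE0-D3(BJ)/def2-TZVP//B3LYP-D3(BJ)/def2-SVP, in electronic energy in the gas phase, raises the barrier, counted from the reactant at its lowest located minimum, by 2.6 kcal/mol. One line along again. Going from B3LYP-D3(BJ)/def2-SVP to ωB97X-D/def2-TZVP//B3LYP-D3(BJ)/def2-SVP, in electronic energy in the gas phase, raises the barrier, counted from the reactant at its lowest located minimum, by 5.3 kcal/mol. That leaves the last line on the board. Going from B3LYP-D3(BJ)/def2-SVP to M06-2X/6-31G(d)//B3LYP-D3(BJ)/def2-SVP, in electronic energy in the gas phase, raises the barrier, counted from the reactant at its lowest located minimum, by 10.3 kcal/mol.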